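A: Start with what is drawn in `COC(OC)[S@:2](=[O:3])[S:7][CH:9](C)C`. S2 carries a carbon with two methoxy groups on it, a doubly bonded O3 and a single bond to S7.

B: Now the far side of S7.

A: There stands C9, a carbon with two methyl groups and one hydrogen, H9. So the two sulfur atoms are bonded to each other, with O3 on one and C9 on the other.

B: Write out the whole change.

A: The reaction as drawn is `COC(OC)[S@:2](=[O:3])[S:7][CH:9](C)C>>COC(OC)[S:2][OH:3].C[C:9](C)=[S:7]`. As drawn, from left to right, this step is a syn elimination of a thiosulfinate over five centres, giving a thiocarbonyl compound and a sulfenic acid.

B: Name the bonds that must change.

A: H9-O3 forms. H9-C9 breaks, and S7-S2 breaks as well. That makes one new bond and two lost ones. C9-S7 rises to a double bond, and S2-O3 drops to a single bond.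

B: Say what each fragment keeps.

A: In `COC(OC)[S:2][OH:3]`, S2 keeps the carbon with the two methoxy groups and stays bonded to O3, which now bears the former H9. In `C[C:9](C)=[S:7]`, C9 keeps both methyl groups and stands doubly bonded to S7.

B: Count the atoms that take part.

A: H9, O3, S2, S7 and C9: at the transition state they form a ring of five atoms.

B: Settle the conventions for the numbers.

A: Unless the sentence names something else, read every energy as electronic energy at B3LYP-D3(BJ)/def2-SVP in the gas phase and every barrier as measured from the minimum at the reactant end of the path. The bond orders are of Wiberg's kind, in the IAO basis and the charges are IAO charges.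

B: Then follow H9 on its way from C9 to O3, and watch S7-S2 as well.

A: Once 25% of the stretch of the path in which the bonds change lies behind, the electronic energy at B3LYP-D3(BJ)/def2-SVP in the gas phase has come to 6.8 kcal/mol above the minimum at the reactant end of the path; H9-O3 measures 1.69 Å (bond order 0.11), H9-C9 measures 1.11 Å (0.81), S7-S2 measures 2.43 Å (0.64).

B: Where does the transition state lie?

A: The transition state lies at 50% of the stretch of the path in which the bonds change. Judged by how far the bond changes have come at the transition state, 51% on average (under 40% early, over 60% late), the transition state is central; the per cent of the stretch says where it lies on the way, which is another measure.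

B: Which has come further at the transition state, H9-O3 or H9-C9?

A: H9-O3 and H9-C9 are about equally far along at the transition state.

B: How high is that point?

A: The step has a barrier of 16.6 kcal/mol at B3LYP-D3(BJ)/def2-SVP in the gas phase, in electronic energy, above the minimum at the reactant end of the path. Beside it stands a barrier of 28.4 kcal/mol at ωB97M-V/def2-TZVP//B3LYP-D3(BJ)/def2-SVP in the gas phase, in electronic energy, above the minimum at the reactant end of the path.

B: Do the bonds change together or one after the other?

A: Along the path H9-O3 and S7-S2 change together. Along the path H9-C9 and H9-O3 change together. The path has a single stage.

B: Go on along the path, and look again at H9 and at S7-S2.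

A: Once 74% of the stretch of the path in which the bonds change lies behind, the electronic energy at B3LYP-D3(BJ)/def2-SVP in the gas phase has come to 7.9 kcal/mol above the minimum at the reactant end of the path; H9-O3 measures 0.99 Å (bond order 0.78), H9-C9 measures 1.87 Å (0.08), S7-S2 measures 2.78 Å (0.15). The path goes on beyond the point at 74% of that stretch: the energy there is still 7.5 kcal/mol above the minimum at the product end of the path. The step comes with a reaction energy of 0.4 kcal/mol at B3LYP-D3(BJ)/def2-SVP in the gas phase, in electronic energy, between the minima at the two ends of the path. Oxidised sulfur needs a larger basis than def2-SVP. On the same geometries the more reliable ωB97M-V/def2-TZVP gives this step a reaction energy of +8.4 kcal/mol.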